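What the forecaster could see were the structures, the bonds that change, the level and the medium; it saw no number of the calculation. The reactant `O=[S:5]1(=O)[CH2:8][CH:6]=[CH:7][C@H:3]1Cl` is a five-membered cyclic sulfone. S5 is bonded to C3, which bears the chlorine, and to C8, a methylene end. C6 and C7 share the ring double bond. The products are sulfur dioxide, `O=[S:5]=O`, and the diene `[CH2:8]=[CH:6]/[CH:7]=[CH:3]\Cl`. C3-S5 and C8-S5 break, C7-C3 and C8-C6 each rise to a double bond, and C6-C7 drops to a single bond. How high the barrier stands and how long the two breaking bonds become at the saddle point lay outside its view.

What should the chlorine do? The forecaster pictured a cheletropic extrusion with both carbon-sulfur bonds stretching in one event. It thought the chlorine was the only perturbation of the ring. The forecaster reasoned that C3-S5 would be weakened because the carbon bearing chlorine could better carry partial radical or cationic character as that bond stretched. Its lone pairs were expected to donate into the developing p orbital. C3-S5 should therefore be stretched further than C8-S5 at the transition state, with the methylene side lagging.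

What should set the barrier? The forecaster argued that the main cost would be breaking the two bonds before the diene conjugation was established. The chlorine was expected to trim the barrier a little below that of the same ring without it.

Where should the transition state lie? With the bonds partly broken and the diene still short of planar, it should lie roughly midway between reactant and products.

How high is the climb, then? For the energies, energies are given in electronic energy at PBE0-D3(BJ)/def2-TZVP//B3LYP-D3(BJ)/def2-SVP in the gas phase, unless something else is named, and a barrier is counted from the reactant at its lowest located minimum. For the whole step, the calculation gives a reaction energy in electronic energy between the separate, relaxed molecules of the two sides at PBE0-D3(BJ)/def2-TZVP//B3LYP-D3(BJ)/def2-SVP in the gas phase that comes to 18.1 kcal/mol. The loss of sulfur dioxide from the ring comes with a 33.4 kcal/mol barrier in electronic energy above the reactant at its lowest located minimum at PBE0-D3(BJ)/def2-TZVP//B3LYP-D3(BJ)/def2-SVP in the gas phase. The blind forecast of 33.0 kcal/mol for the barrier in electronic energy above the reactant at its lowest located minimum at PBE0-D3(BJ)/def2-TZVP//B3LYP-D3(BJ)/def2-SVP in the gas phase lies 0.4 kcal/mol under the calculated value and counts as a hit.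

What does the saddle point look like? The optimised structure has a single imaginary frequency of 366i cm-1. On the methylene side the path runs from a C8-S5 distance of 1.84 Å at the reactant end of the path to a C8-S5 distance of 2.28 Å at the transition state. The forecast of 2.30 Å for C8-S5 is 0.02 Å longer than the calculated value and counts as a hit. On the chlorinated side the path runs from a C3-S5 distance of 1.87 Å at the reactant end of the path to a C3-S5 distance of 2.39 Å at the transition state. The forecast of 2.50 Å for C3-S5 is 0.11 Å longer than the calculated value and counts as a hit.

How far have the bonds come at this point? Here bond orders are Wiberg bond orders in the IAO basis and charges are IAO charges, at B3LYP-D3(BJ)/def2-SVP. The saddle point carries C8-S5 with a bond order of 0.37 at the transition state and C3-S5 with a bond order of 0.30. The four carbons of the coming diene carry C8-C6 with a bond order of 1.35, C7-C3 with a bond order of 1.35 and C6-C7 with a bond order of 1.51. Sulfur goes from a charge of 1.90 e on S5 at the reactant end of the path to a charge of 1.52 e on S5 at the transition state. C8-S5 has made 52% of its change in bond order, and C3-S5 has made 57% of its change in bond order. Of the stretching of the two breaking bonds in the imaginary mode, C8-S5 makes up 53%.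

And the shape of the whole event? Along the path the bonds change in one stage. The pair of breaking bonds shows a synchronicity of 0.95 at the transition state. The two breaking bonds have made 54% of their change in bond order on average at the transition state. On the place of the saddle point along the path, the blind forecast that the transition state would be central holds: the transition state is central.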